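What barrier does the calculation give for the step `C[C:5](C)=[CH:3][CH2:4][S@:2](C)=[N:1]C(=O)C1CC1>>C[C:5](C)([CH:3]=[CH2:4])[N:1](C(=O)C1CC1)[S:2]C`, and how far does that number differ from one level of theory to another?

C5-N1 has to form and C4-S2 has to break. In the reactant, C4 is the methylene end of a three-carbon chain and is bonded to S2, which also carries a methyl group and is doubly bonded to N1; N1 bears the cyclopropanecarbonyl group. C5, at the opposite end of the chain, carries two methyl groups and is doubly bonded to C3. In the product, N1 holds C5, S2 and the acyl group, and S2 has its methyl group and N1 as its two partners. C5-C3 and S2-N1 each drop to a single bond and C3-C4 rises to a double bond. The step drawn here, read from left to right, is a [2,3] rearrangement of an allyl sulfilimine to an N-allyl sulfenamide.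

The saddle point and the minima on both sides were optimised at B3LYP-D3(BJ)/def2-SVP, and each other level is a single point on those geometries. What does going to each of these levels do to the barrier? What barrier does each level then give? And what reaction energy? The setting, unless another is named: electronic energy, B3LYP-D3(BJ)/def2-SVP, the gas phase, with a barrier measured from the reactant at its lowest located minimum.

Two of the other levels share a functional and differ in basis set. With B3LYP-D3(BJ)/def2-SVP as the reference, M06-2X/6-311+G(d,p)//B3LYP-D3(BJ)/def2-SVP gives a barrier, counted from the reactant at its lowest located minimum, that is 7.9 kcal/mol higher, in electronic energy in the gas phase. For the second of this pair, with B3LYP-D3(BJ)/def2-SVP as the reference, M06-2X/6-31G(d)//B3LYP-D3(BJ)/def2-SVP gives a barrier, counted from the reactant at its lowest located minimum, that is 7.7 kcal/mol higher, in electronic energy in the gas phase. The two levels that remain have other functionals and the basis set of the geometry's own level. For the first of them, with B3LYP-D3(BJ)/def2-SVP as the reference, PBE0-D3(BJ)/def2-SVP//B3LYP-D3(BJ)/def2-SVP gives a barrier, counted from the reactant at its lowest located minimum, that is 3.5 kcal/mol higher, in electronic energy in the gas phase. For the second, with B3LYP-D3(BJ)/def2-SVP as the reference, ωB97X-D/def2-SVP//B3LYP-D3(BJ)/def2-SVP gives a barrier, counted from the reactant at its lowest located minimum, that is 6.7 kcal/mol higher, in electronic energy in the gas phase.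

Now the barriers themselves, in the same order of levels, with the geometry's own level at the head. One set of structures, the saddle point and the minima on both sides as optimised at B3LYP-D3(BJ)/def2-SVP, gives a barrier in electronic energy above the reactant at its lowest located minimum in the gas phase of 15.7 kcal/mol at B3LYP-D3(BJ)/def2-SVP, 23.6 kcal/mol at M06-2X/6-311+G(d,p), 23.4 kcal/mol at M06-2X/6-31G(d), 19.2 kcal/mol at PBE0-D3(BJ)/def2-SVP and 22.4 kcal/mol at ωB97X-D/def2-SVP.

The reaction energies come in that order too. The geometry's own level yields a reaction energy of -17.2 kcal/mol in electronic energy between the reactant and the product, each at its lowest located minimum at B3LYP-D3(BJ)/def2-SVP in the gas phase. The first of the pair that share a functional yields a reaction energy of -15.9 kcal/mol in electronic energy between the reactant and the product, each at its lowest located minimum at M06-2X/6-311+G(d,p)//B3LYP-D3(BJ)/def2-SVP in the gas phase, and the second yields a reaction energy of -17.7 kcal/mol in electronic energy between the reactant and the product, each at its lowest located minimum at M06-2X/6-31G(d)//B3LYP-D3(BJ)/def2-SVP in the gas phase. Of the remaining two levels, one yields a reaction energy of -17.0 kcal/mol in electronic energy between the reactant and the product, each at its lowest located minimum at PBE0-D3(BJ)/def2-SVP//B3LYP-D3(BJ)/def2-SVP in the gas phase, and the other yields a reaction energy of -19.2 kcal/mol in electronic energy between the reactant and the product, each at its lowest located minimum at ωB97X-D/def2-SVP//B3LYP-D3(BJ)/def2-SVP in the gas phase.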